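`Fc1ccccc1[C:5]#[N+:1][S-:8].CO[CH:7]=[CH2:2]>>CO[C@@H:7]1[S:8][N:1]=[C:5](c2ccccc2F)[CH2:2]1`

`CCC[C:5]#[N+:1][S-:8].CO[CH:7]=[CH2:2]>>CCC[C:5]1=[N:1][S:8][C@@H:7](OC)[CH2:2]1`

Each of the two reactions drawn here, read from left to right, is a 1,3-dipolar cycloaddition of a nitrile sulfide to an alkene.

The single change between the two structures is the group on C5: the 2-fluorophenyl member carries a benzene ring there, with fluorine on the ring carbon next to the point of attachment, and the propyl member carries an unbranched chain of three carbons. This group sits directly on a reacting atom, as C5 gains a bond in the cycloaddition. The rest of the drawing is common to both members. Each nitrile sulfide holds the atom chain C5, N1, S8, with a triple bond between C5 and N1, a formal positive charge on N1 and a formal negative charge on S8. The alkene partner is methyl vinyl ether: C2 is its methylene end, and C7 bears the methoxy group. In both reactions C5-C2 forms and S8-C7 forms, and the drawing shows no bond breaking. C2-C7 drops to a single bond, and C5-N1 drops to a double bond. Each product is a neutral five-membered ring of three carbons, one nitrogen and one sulfur. Its N1 is bonded to S8, and C2 is a methylene group between C5 and C7, which keeps the methoxy group.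

No lower barrier is named where the two lie within 1.0 kcal/mol; electronic energy and the gas phase apply to every barrier here; either member's barrier starts from the separated molecules; each structure is the one optimised at B3LYP-D3(BJ)/def2-SVP, whatever the level of its energy.

The barriers at B3LYP-D3(BJ)/def2-SVP are 4.4 kcal/mol for the 2-fluorophenyl member and 3.2 kcal/mol for the propyl member; between the two lies a gap of 1.2 kcal/mol, the propyl member being the lower.

At B3LYP-D3(BJ)/def2-TZVP the barrier is 6.9 kcal/mol for the 2-fluorophenyl member and 5.9 kcal/mol for the propyl member; at 1.0 kcal/mol apart the two are too close to call.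

The 2-fluorophenyl member's barrier moves by +2.5 kcal/mol from B3LYP-D3(BJ)/def2-SVP to B3LYP-D3(BJ)/def2-TZVP, the propyl member's by +2.7 kcal/mol; the propyl member's barrier less the 2-fluorophenyl member's makes a gap of -1.2 kcal/mol before the change and of -1.0 kcal/mol after, a move of 0.2 kcal/mol.

With 522 pairs of 364 reactions of this class counted, the same change of level moves a barrier by 2.7 kcal/mol in the median and a pair's gap by 0.4 kcal/mol, sizes without sign; eight of ten gaps move by 0.8 kcal/mol or less; among the 284 pairs with a called gap at B3LYP-D3(BJ)/def2-SVP the order is the same at B3LYP-D3(BJ)/def2-TZVP for 254, the other way round for none and too close to call for 30; this pair is among those counted.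

With a further pair of the class in view, the gap at B3LYP-D3(BJ)/def2-TZVP is usually found within 0.8 kcal/mol of the gap at B3LYP-D3(BJ)/def2-SVP; the barriers themselves move at least twice as far: 2.7 kcal/mol in the median against 0.4 kcal/mol; what is counted is what the change of level does to a pair's gap, not the error of either level.

This pair's gap moves by 0.2 kcal/mol, within the allowance of 0.8 kcal/mol; the order of the two is called at B3LYP-D3(BJ)/def2-SVP and too close to call at B3LYP-D3(BJ)/def2-TZVP.

How often such an estimate holds was counted on some computed cases of the class; for further cases it may hold less often.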